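I start with what is drawn. The first molecule, `CC(=O)[CH:7]=[N+:6]=[N-:1]`, carries an acetyl group on C7. C7 also holds one hydrogen and a double bond to N6. N6 bears the formal positive charge, the end atom N1 the negative one. The second molecule, `C[C:5](C1CC1)=[CH2:9]`, is an alkene. C5 carries a methyl group and a cyclopropyl ring. C9 is a plain methylene end.

Now the product, `CC(=O)[C@@H:7]1[N:6]=[N:1][CH2:9][C@@:5]1(C)C1CC1`. C7-C5 forms. N1-C9 forms. That makes two new bonds, and C7, N6, N1, C9 and C5 are now linked in a circle. C7-N6 drops to a single bond. C5-C9 drops to a single bond. In the product the acetyl group still sits on C7, next to C5 with its methyl group and its cyclopropyl ring. I write the whole step once: `CC(=O)[CH:7]=[N+:6]=[N-:1].C[C:5](C1CC1)=[CH2:9]>>CC(=O)[C@@H:7]1[N:6]=[N:1][CH2:9][C@@:5]1(C)C1CC1`.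

At the saddle point the reacting atoms form a ring of five atoms, and the carbonyl of the acetyl group lies s-trans to the reacting C7-N6 double bond. The saddle point and the minima on both sides were optimised at B3LYP-D3(BJ)/def2-SVP in the gas phase. All other levels are single points on those structures.

How high is the barrier? How much energy does the step give back? How does each answer look at another level? I fix the convention before any energy: barriers are counted from the separated molecules; unless something else is named they are given in electronic energy, in the gas phase, at B3LYP-D3(BJ)/def2-SVP.

I take the geometry's own level to begin with. There the calculation finds a 16.5 kcal/mol barrier in electronic energy above the separated molecules at B3LYP-D3(BJ)/def2-SVP in the gas phase. For the whole step it comes with a reaction energy in electronic energy between the separate, relaxed molecules of the two sides at B3LYP-D3(BJ)/def2-SVP in the gas phase that comes to -23.7 kcal/mol.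

Next level. The single points yield a 15.0 kcal/mol barrier in electronic energy above the separated molecules at B3LYP-D3(BJ)/6-31G(d)//B3LYP-D3(BJ)/def2-SVP in the gas phase. As for the shift, set against B3LYP-D3(BJ)/def2-SVP, B3LYP-D3(BJ)/6-31G(d)//B3LYP-D3(BJ)/def2-SVP lowers the barrier, counted from the separated molecules, by 1.4 kcal/mol, both in electronic energy in the gas phase. The step as a whole has a reaction energy in electronic energy between the separate, relaxed molecules of the two sides at B3LYP-D3(BJ)/6-31G(d)//B3LYP-D3(BJ)/def2-SVP in the gas phase that comes to -26.0 kcal/mol.

Now the third level. I get a 20.9 kcal/mol barrier in electronic energy above the separated molecules at ωB97X-D/6-311+G(d,p)//B3LYP-D3(BJ)/def2-SVP in the gas phase. Set against B3LYP-D3(BJ)/def2-SVP, ωB97X-D/6-311+G(d,p)//B3LYP-D3(BJ)/def2-SVP raises the barrier, counted from the separated molecules, by 4.4 kcal/mol, both in electronic energy in the gas phase. Beside it stands a reaction energy in electronic energy between the separate, relaxed molecules of the two sides at ωB97X-D/6-311+G(d,p)//B3LYP-D3(BJ)/def2-SVP in the gas phase that comes to -29.5 kcal/mol.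

One level is left. Computed there is a 23.7 kcal/mol barrier in electronic energy above the separated molecules at ωB97X-D/def2-TZVP//B3LYP-D3(BJ)/def2-SVP in the gas phase. The step has a reaction energy in electronic energy between the separate, relaxed molecules of the two sides at ωB97X-D/def2-TZVP//B3LYP-D3(BJ)/def2-SVP in the gas phase that comes to -26.1 kcal/mol. Set against B3LYP-D3(BJ)/def2-SVP, ωB97X-D/def2-TZVP//B3LYP-D3(BJ)/def2-SVP raises the barrier, counted from the separated molecules, by 7.2 kcal/mol, both in electronic energy in the gas phase.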